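The reactant `N#C[C@@H](N)CO`, with labels `N[C@H:6]([C:8]#[N:9])[CH2:4][OH:7]`, carries three groups on the stereocentre C6: an amino group, the cyano group made of C8 and N9, and a hydroxymethyl arm in which C4 bears O7 and O7 bears H7. The products are `[CH2:4]=[O:7]` and `[NH:9]=[C:8]=[CH:6]N`. Reading one side against the other gives the bookkeeping. O7-H7 breaks and N9-H7 forms, so the hydroxyl hydrogen ends on the nitrile nitrogen. C6-C4 breaks, which separates the two fragments. C4-O7 rises to a double bond, C6-C8 rises to a double bond, and the triple bond C8-N9 is drawn as a double bond in the product. The six atoms H7, O7, C4, C6, C8 and N9 form the ring of the transition state.

From the structures alone one would expect a single event with hydrogen transfer and carbon-carbon scission coupled in the ring. The forecaster reasoned that nothing ionic is involved and that the path should therefore pass through one transition state. The forecaster argued that the nitrile nitrogen should be a poor place to deliver a hydrogen, and it reasoned that the cyano group would have to bend at a cost in energy. The forecaster judged the cumulated product to be less stable than the nitrile, so the transition state was expected to lie toward the product side. The amino group on C6 was expected to ease the scission somewhat, yet the barrier was still expected to be high. On timing, the forecaster reasoned that the oxygen-hydrogen bond would weaken only as the new bond to nitrogen develops, so N9-H7 was expected to change before C6-C4.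

Two conventions are needed to follow the path: the level is B3LYP-D3(BJ)/def2-SVP in the gas phase and the energies are given in electronic energy, unless something else is named; a barrier is counted from the minimum at the reactant end of the path. Further, the charges are IAO charges and the bond orders are of Wiberg's kind, in the IAO basis.

At the reactant end of the stretch, the thing to look at is how far H7 stands from N9 and whether the carbon-carbon bond still has its usual length: 2% into the stretch of the path in which the bonds change, the electronic energy at B3LYP-D3(BJ)/def2-SVP in the gas phase stands at 10.9 kcal/mol above the minimum at the reactant end of the path; N9-H7 is 1.98 Å long (bond order 0.04), O7-H7 is 0.98 Å long (0.82), C6-C4 is 1.61 Å long (0.89). Next, attention goes to the middle of the stretch and to the same three bonds, the hydrogen between its two partners and the link between C6 and C4: 50% into that stretch the energy stands at 36.1 kcal/mol; N9-H7 is 1.53 Å long (bond order 0.18), O7-H7 is 1.01 Å long (0.68), C6-C4 is 2.09 Å long (0.61).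

Where does the top of the path lie? The calculation finds that the transition state comes at 65% of the stretch of the path in which the bonds change. On the position, the blind forecast that the transition state would be late holds: judged by how far the bond changes have come, the transition state is late.

How do the three bonds stand relative to each other? In the calculation, C6-C4 reaches half of its change at 58% of the stretch of the path in which the bonds change. For the two bonds to the hydrogen, O7-H7 reaches half of its change at 61% of that stretch, and N9-H7 reaches half of its change at 62% of that stretch. On the sequence, the blind forecast that N9-H7 would change before C6-C4 along the path stays open: the calculation does not settle it. On the shape of the path, the forecast that the path would run in one stage holds: the path has a single stage.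

How high is the top? For the path itself the calculation gives a barrier of 43.8 kcal/mol in electronic energy above the minimum at the reactant end of the path at B3LYP-D3(BJ)/def2-SVP in the gas phase. A single-point energy on the same geometries gives a barrier of 53.5 kcal/mol in electronic energy above the minimum at the reactant end of the path at ωB97M-V/def2-TZVP//B3LYP-D3(BJ)/def2-SVP in the gas phase. On the height, the blind forecast of 50.0 kcal/mol for the barrier in electronic energy above the minimum at the reactant end of the path at B3LYP-D3(BJ)/def2-SVP in the gas phase came out 6.2 kcal/mol too high.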